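How high is the barrier for the transfer of two hydrogens from `[H]/N=C(/C)[CH:8](C)[NH2:3]` to `[CH2:9]=[CH:4]C`, and how far does that number differ from level to level?

At the saddle point the reacting atoms form a ring of six: C8, H8, C4, C9, H3 and N3. Within this ring the H8-C8 bond breaks and the new C4-H8 bond forms, while H3-N3 breaks and the new C9-H3 bond closes. C8-N3 rises to a double bond and C4-C9 drops to a single bond, which leaves `[H]/N=C(C)\C(C)=N\[H]` and `CCC`. The saddle point and the minima on both sides were optimised at B3LYP-D3(BJ)/def2-SVP in the gas phase, and every other level is a single point on those structures. What barrier does each level give? What reaction energy? How far does each barrier lie from that of the geometry's own level?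

Unless something else is named, an energy here is an electronic energy at B3LYP-D3(BJ)/def2-SVP in the gas phase, and a barrier is counted from the separated molecules. The saddle point carries a 30.6 kcal/mol barrier in electronic energy above the separated molecules at B3LYP-D3(BJ)/def2-SVP in the gas phase as the starting figure. The single point that shares this basis set gives a 37.5 kcal/mol barrier in electronic energy above the separated molecules at B3LYP/def2-SVP//B3LYP-D3(BJ)/def2-SVP in the gas phase. The next single point, with another functional and another basis set, yields a 40.6 kcal/mol barrier in electronic energy above the separated molecules at M06-2X/def2-TZVP//B3LYP-D3(BJ)/def2-SVP in the gas phase. The last one, with a further functional on that basis set, comes to a 41.7 kcal/mol barrier in electronic energy above the separated molecules at ωB97M-V/def2-TZVP//B3LYP-D3(BJ)/def2-SVP in the gas phase.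

Now the two sides of the reaction. For the whole step the calculation gives a -10.2 kcal/mol reaction energy in electronic energy between the separate, relaxed molecules of the two sides at B3LYP-D3(BJ)/def2-SVP in the gas phase. The single point on the same basis set returns a -10.6 kcal/mol reaction energy in electronic energy between the separate, relaxed molecules of the two sides at B3LYP/def2-SVP//B3LYP-D3(BJ)/def2-SVP in the gas phase. Next stands a -8.2 kcal/mol reaction energy in electronic energy between the separate, relaxed molecules of the two sides at M06-2X/def2-TZVP//B3LYP-D3(BJ)/def2-SVP in the gas phase. The last single point returns a -8.6 kcal/mol reaction energy in electronic energy between the separate, relaxed molecules of the two sides at ωB97M-V/def2-TZVP//B3LYP-D3(BJ)/def2-SVP in the gas phase.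

That leaves the shifts of the barrier, taken in the same order. For the first single point, in electronic energy in the gas phase, the change from B3LYP-D3(BJ)/def2-SVP to B3LYP/def2-SVP//B3LYP-D3(BJ)/def2-SVP raises the barrier, counted from the separated molecules, by 6.9 kcal/mol. For the second, in electronic energy in the gas phase, the change from B3LYP-D3(BJ)/def2-SVP to M06-2X/def2-TZVP//B3LYP-D3(BJ)/def2-SVP raises the barrier, counted from the separated molecules, by 10.1 kcal/mol. For the third, in electronic energy in the gas phase, the change from B3LYP-D3(BJ)/def2-SVP to ωB97M-V/def2-TZVP//B3LYP-D3(BJ)/def2-SVP raises the barrier, counted from the separated molecules, by 11.1 kcal/mol.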